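What has to change in `Fc1ccccc1[C:5]#[N+:9][S-:4].c1csc([CH:1]=[CH2:7])n1>>Fc1ccccc1[C:5]1=[N:9][S:4][C@H:1](c2nccs2)[CH2:7]1`, and how high is the barrier?

Two bonds have to be made, C5-C7 and S4-C1, and no bond has to break outright. Two others change their order: C5-N9 is a triple bond on the left and a double bond on the right, and C7-C1 drops to a single bond.

Let us read the partners one at a time. One is a nitrile sulfide, a chain of three atoms, C5, N9 and S4. C5 is triple-bonded to N9, N9 carries a formal positive charge and S4 a formal negative charge. C5 also bears a benzene ring with a fluorine on the neighbouring ring carbon. The other partner is a vinyl group on a thiazole ring. C1 is the alkene carbon attached to the thiazole, at the ring carbon between its sulfur and its nitrogen, and C7 is the methylene end.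

The chain has two ends, C5 and S4, and the alkene has two ends, C1 and C7, so each end of the chain meets one end of the alkene. As drawn, C5 joins C7, and S4 joins C1, the carbon that bears the thiazole. Walk round the new ring: C5, N9, S4, C1, C7 and back to C5. The product holds a five-membered ring, and the benzene ring and the thiazole ring stay as drawn.

The formal charges are gone on the right. N9 is a neutral ring nitrogen, double-bonded to C5 and singly bonded to S4, and S4 is a neutral ring sulfur between N9 and C1. C7 is a methylene between C1 and C5. C1 now carries four different groups: hydrogen, S4, C7 and the thiazole ring.

All of this is one reaction step, so the remaining question is the height of its saddle point.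

No structure was relaxed in a solvent: each number there rests on single points at the gas-phase geometries and is set against the gas phase; energies are electronic, at B3LYP-D3(BJ)/def2-SVP, the barrier counted from the complex of the two partners; 0.5 kcal/mol or less counts as about the same. In the calculation, this cycloaddition has a barrier of 12.8 kcal/mol in the gas phase. With the conductor-like model, acetonitrile raises the barrier by 1.2 kcal/mol; toluene raises it by 0.6 kcal/mol. With SMD, acetonitrile raises the barrier by 0.8 kcal/mol; toluene raises it by 0.2 kcal/mol: the second counts as about the same as in the gas phase. Which of the two continuum models is used, the conductor-like one or SMD, moves the barrier by no more than 0.5 kcal/mol for either solvent. By charge is meant the IAO charge. The labelled atoms are C5, N9 and S4 of the chain and C1 and C7 of the vinyl group, and at them C5-C7 and S4-C1 form, C7-C1 drops to a single bond and C5-N9 goes from triple to double as drawn. Signs aside, the labelled atoms bear about as much charge at the transition state as at the reactant end of the path. Of every 100 steps computed alike whose labelled atoms bear about as much charge, signs aside, at the transition state, acetonitrile in the conductor-like model lowers the barrier in 51, leaves it about the same in 33 and raises it in 16: this step is one of the 16 with the higher barrier; in SMD acetonitrile raises this step's barrier.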